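`CC/[CH:4]=[N+:6](/C)[CH2-:8].CO[C:7]#[CH:9]>>CC[C@@H:4]1[N:6](C)[CH2:8][C:7](OC)=[CH:9]1`

`CC/[CH:4]=[N+:6](/C)[CH2-:8].CC(C)[C:7]#[CH:9]>>CC[C@H:4]1[N:6](C)[CH2:8][C:7](C(C)C)=[CH:9]1`

Taken from left to right as drawn, each of the two reactions is a 1,3-dipolar cycloaddition of an azomethine ylide to an alkyne.

Same in both: the left-hand side holds the azomethine ylide `[CH2-:8]/[N+:6](C)=[CH:4]\CC` plus a terminal alkyne, and the right-hand side is one neutral molecule with a five-membered ring of C4, N6, C8, C7 and C9. In the ylide, C4 carries the ethyl group and is double-bonded to N6, which carries the methyl group and the positive charge and is joined to C8, a methylene end with the negative charge. The alkyne is C7 triple-bonded to C9, and C9 bears a hydrogen. The right-hand side has two new bonds: C4-C9 forms and C8-C7 forms. No bond between labelled atoms is gone outright. C4-N6 drops to a single bond, C9-C7 is a double bond in place of the triple one, and the formal charges on N6 and C8 are gone. The one changed group is on C7: the methoxy member has the methoxy group there, joined through its oxygen, and the isopropyl member has the isopropyl group, joined through its central carbon. C7 is an atom whose bonds change, so the group sits directly on one, on an alkyne carbon at the left and on a ring carbon of the new double bond at the right.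

Neither the kind of energy nor the medium changes: each number is an electronic reaction energy in the gas phase; lower means further towards the negative; at 1.0 kcal/mol or less apart, two reaction energies are too close to call; both reaction energies are defined alike: the difference between the separate, relaxed molecules of the two sides, with the left-hand side subtracted; structures are not part of the comparison: reactants and products are those optimised at B3LYP-D3(BJ)/def2-SVP for both levels.

The reaction energies at B3LYP-D3(BJ)/def2-SVP are -94.4 kcal/mol (the methoxy member) and -84.8 kcal/mol (the isopropyl member), so that the methoxy member lies 9.6 kcal/mol lower.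

At B3LYP-D3(BJ)/def2-TZVP, -86.7 kcal/mol is computed as the reaction energy of the methoxy member, -75.9 kcal/mol as that of the isopropyl member: a difference of 10.8 kcal/mol, and the methoxy member lies lower.

Subtracting the methoxy member's reaction energy from the isopropyl member's gives the energy of a formal exchange: the isopropyl member's reaction forwards, the methoxy member's backwards.

The step from B3LYP-D3(BJ)/def2-SVP to B3LYP-D3(BJ)/def2-TZVP changes the reaction energy of the methoxy member by +7.7 kcal/mol and that of the isopropyl member by +8.9 kcal/mol; the difference between the two changes by 1.2 kcal/mol, from +9.6 kcal/mol to +10.8 kcal/mol.

From 582 reactions of this class 876 pairs were formed and counted: the median sizes are 7.4 kcal/mol for the shift of a reaction energy and 0.4 kcal/mol for the change of a difference; in eight pairs out of ten the change stays at 0.9 kcal/mol or less; 763 pairs can be ranked at B3LYP-D3(BJ)/def2-SVP, and at B3LYP-D3(BJ)/def2-TZVP the ranking is unchanged in 738, reversed in none and lost, as too close, in 25; this pair was itself counted for the class.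

Looking ahead to the next pair of this class, the difference at B3LYP-D3(BJ)/def2-SVP serves as the estimate at B3LYP-D3(BJ)/def2-TZVP, to within 0.9 kcal/mol eight times out of ten; the ranking is kept in 738 of 763 ranked pairs; one reaction energy alone shifts by 7.4 kcal/mol in the median, at least double the 0.4 kcal/mol of a difference; whether either level is right in itself, these counts do not say.

The rule, applied to this pair, misses by 1.2 kcal/mol, outside the 0.9 kcal/mol allowed; the methoxy member stays the lower member, at B3LYP-D3(BJ)/def2-SVP and at B3LYP-D3(BJ)/def2-TZVP.

How often such an estimate holds was counted on some computed cases of the class; for further cases it may hold less often.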